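`C[N+:6]([B-:8](F)(F)[CH2:2][C:9](c1cccc(C#N)c1)=[CH2:7])=[CH2:5]>>C[N:6]([B:8](F)F)[CH2:5][CH2:7][C:9](c1cccc(C#N)c1)=[CH2:2]`

`CC(C)[C:9](=[CH2:7])[CH2:2][B-:8](F)(F)[N+:6](C)=[CH2:5]>>CC(C)[C:9]([CH2:7][CH2:5][N:6](C)[B:8](F)F)=[CH2:2]`

The two reactions drawn here belong to one class: read from left to right, each is a transfer of the allyl group from boron to the imine carbon within the adduct of an allylborane with an imine, over a ring of six, giving an aminoborane.

What stays the same in both reactions is the reacting skeleton. Nitrogen N6 carries a methyl group and a double bond to the methylene carbon C5, and it is bonded to boron B8, which holds two fluorines and the methylene carbon C2. C2 is joined to C9, and C9 carries a double bond to the terminal methylene carbon C7. As drawn, N6 bears a formal positive charge and B8 a formal negative charge. In the 3-cyanophenyl member and the isopropyl member alike, C7-C5 forms and C2-B8 breaks. In the same step, C7-C9 drops to a single bond, C9-C2 rises to a double bond, and N6-C5 drops to a single bond. The one group that is changed stands on C9: in the 3-cyanophenyl member it is a benzene ring with its cyano group meta to the link, and in the isopropyl member it is an isopropyl group joined through its central carbon. C9 is an atom of neither C7-C5 nor C2-B8; it is bonded directly to C7 and to C2, and the group therefore sits next to atoms that gain or lose a bond. Each product is a neutral aminoborane: N6 keeps its methyl group and is bonded to B8, which retains its two fluorines, and to C5. From C5 the chain runs through C7 to C9, which bears the varied group and a terminal methylene, C2.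

The zero of both barriers is the reactant at its lowest located minimum; both levels use one set of geometries, optimised at B3LYP-D3(BJ)/def2-SVP; no lower barrier is named where the two lie within 1.0 kcal/mol; every barrier below is an electronic energy in the gas phase.

At B3LYP-D3(BJ)/def2-SVP, the 3-cyanophenyl member has a barrier of 13.6 kcal/mol and the isopropyl member one of 10.8 kcal/mol; between the two lies a gap of 2.8 kcal/mol, the isopropyl member being the lower.

The barriers at B3LYP-D3(BJ)/def2-TZVP are 14.6 kcal/mol for the 3-cyanophenyl member and 12.1 kcal/mol for the isopropyl member; the gap is 2.5 kcal/mol, and the lower barrier is the isopropyl member's.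

The 3-cyanophenyl member's barrier moves by +1.0 kcal/mol from B3LYP-D3(BJ)/def2-SVP to B3LYP-D3(BJ)/def2-TZVP, the isopropyl member's by +1.3 kcal/mol; taken as the isopropyl member's barrier less the 3-cyanophenyl member's, the gap is -2.8 kcal/mol at B3LYP-D3(BJ)/def2-SVP and -2.5 kcal/mol at B3LYP-D3(BJ)/def2-TZVP, a move of 0.3 kcal/mol.

With 101 pairs of 97 reactions of this class counted, the same change of level moves a barrier by 1.5 kcal/mol in the median and a pair's gap by 0.3 kcal/mol, sizes without sign; eight of ten gaps move by 0.5 kcal/mol or less; where the gap is called at B3LYP-D3(BJ)/def2-SVP, in 71 pairs, the order holds at B3LYP-D3(BJ)/def2-TZVP in 66, turns in none and is too close to call in 5; this pair is one of those counted.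

Turning to a further pair of the class, the gap at B3LYP-D3(BJ)/def2-TZVP is usually found within 0.5 kcal/mol of the gap at B3LYP-D3(BJ)/def2-SVP; a barrier by itself moves by 1.5 kcal/mol in the median, at least twice as far as a gap (0.3 kcal/mol); what is counted is what the change of level does to a pair's gap, not the error of either level.

For this pair the gap's move is 0.3 kcal/mol: within the 0.5 kcal/mol that covers eight cases of ten; the isopropyl member has the lower barrier at B3LYP-D3(BJ)/def2-SVP and at B3LYP-D3(BJ)/def2-TZVP alike: the order holds.

How often such an estimate holds was counted on some computed cases of the class; for further cases it may hold less often.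

Each member's transition state is a boat; the chair paths are not compared here.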